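`COc1cccc([N:7]=[N+:3]=[N-:1])c1.N#C/[CH:6]=[CH:8]/C#N`

How do this azide and this alkene turn into one ring, bond by bond?

Two new bonds have to be made, N7-C6 and N1-C8, and the reaction as drawn is `COc1cccc([N:7]=[N+:3]=[N-:1])c1.N#C/[CH:6]=[CH:8]/C#N>>COc1cccc([N:7]2[N:3]=[N:1][C@@H:8](C#N)[C@@H:6]2C#N)c1`. Take the left side first. The azide is a chain of three nitrogens: N7 carries the benzene ring with its methoxy group, N3 in the middle has a formal plus charge, and N1 at the end has a formal minus charge. The alkene has C6 and C8 joined by a double bond, and each of these carbons bears a cyano group. Now the right side. N7, N3, N1, C8 and C6 stand in a ring of five atoms, and the two cyano groups stay on C6 and C8. Two further changes can be read off the drawing: C6-C8 drops to a single bond, and N7-N3 drops to a single bond. As drawn, from left to right, this step is a 1,3-dipolar cycloaddition of an azide to an alkene.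

The drawing names the bonds; the path itself is still open. We will put each question at the place on the path where the calculation can answer it. The conventions come next.

The setting, unless another is named: electronic energy, B3LYP-D3(BJ)/def2-SVP, the gas phase, with a barrier measured from the complex of the two partners. The bond orders are of Wiberg's kind, in the IAO basis.

Keep your eye on two pairs of atoms, N7 with C6 and N1 with C8. 2% of the way along the stretch of the path in which the bonds change, the electronic energy at B3LYP-D3(BJ)/def2-SVP in the gas phase lies 10.3 kcal/mol above the complex of the two partners; N7-C6 measures 2.50 Å (bond order 0.06), N1-C8 measures 2.66 Å (0.05).

Where does the transition state lie on this stretch? 53% of the stretch of the path in which the bonds change lies before the transition state. How high does it stand? The calculation finds a barrier of 23.1 kcal/mol above the complex of the two partners, in electronic energy at B3LYP-D3(BJ)/def2-SVP in the gas phase. Beside that stands a barrier of 25.8 kcal/mol above the complex of the two partners, in electronic energy at ωB97M-V/def2-TZVP//B3LYP-D3(BJ)/def2-SVP in the gas phase.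

How far along are the forming bonds at that saddle point? The two forming bonds have made 42% of their change in bond order at the transition state, on average: by that measure (under 40% early, over 60% late) it is central; where it lies on the way, in per cent of the stretch, is another measure.

Do N7-C6 and N1-C8 change one after the other, or as a pair? Along the path N7-C6 and N1-C8 change together. Does one of them stand ahead at the transition state? At the transition state, N7-C6 and N1-C8 are about equally far along. Where along the stretch does each reach its midpoint? N7-C6 is half changed at 58% of the stretch of the path in which the bonds change, and N1-C8 is half changed at 58% of that stretch. The path has a single stage.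

Stay with the new ring for one more look, with the atoms N7, C6, N1 and C8 in view. 96% of the way along the stretch of the path in which the bonds change, the electronic energy at B3LYP-D3(BJ)/def2-SVP in the gas phase lies 1.5 kcal/mol above the complex of the two partners; N7-C6 measures 1.56 Å (bond order 0.88), N1-C8 measures 1.62 Å (0.88). The point at 96% of that stretch is not the path's end: its energy stands 7.3 kcal/mol above the minimum at the product end of the path. The step comes out with a reaction energy that comes to -5.8 kcal/mol between the minima at the two ends of the path, in electronic energy at B3LYP-D3(BJ)/def2-SVP in the gas phase.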